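A: On seeing `C=[C:3]=[CH:6][C:5](N)(C(N)=O)[CH3:2]` and `C=[C:3](/[CH:6]=[C:5](/N)C(N)=O)[CH3:2]`, the forecaster thought of a methyl group walking across a chain of three carbons. The methyl carbon C2 sits on the quaternary carbon C5, beside the amino group and the carboxamide. C5 is joined to C6, and C6 to the central allene carbon C3.

B: And the bookkeeping as drawn?

A: C2-C5 breaks and C2-C3 forms. In the product the methyl group stands on C3, and the amino group and the carboxamide stand on a carbon of a double bond. The reacting atoms C2, C3, C6 and C5 make a ring of four atoms at the saddle point.

B: What did the forecaster make of such a shift?

A: The forecaster reasoned that a thermal shift of a saturated alkyl group has no easy orbital route. It pictured the methyl carbon shared between its two partners, and it expected both partial bonds to be long and weak. It expected a barrier above those of hydrogen shifts. The forecaster argued that the amino lone pair would steady developing positive or radical character at C5, and that the amide could take up spin or charge at the same carbon. Both groups, it thought, would take something off the barrier.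

B: And the geometry?

A: The forecaster judged that the product would lie below the reactant, because the cumulated double bonds give way to a conjugated diene. It reasoned that this should keep the breaking bond the less stretched of the two, with the forming bond expected to be somewhat longer. Since both partial bonds would be remote from their end values, the guessed position of the transition state was central.

B: Then to the optimised structures. Where does the forming bond stand?

A: The saddle point has C2-C3 at 2.19 Å at the transition state, and the path ends with C2-C3 at 1.51 Å at the product end of the path. On that distance, the blind forecast of 2.15 Å for C2-C3 at the transition state was 0.04 Å too short, which counts as a hit.

B: What of the bond that the methyl group leaves?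

A: It starts as C2-C5 at 1.54 Å at the reactant end of the path and the saddle point shows C2-C5 at 2.37 Å at the transition state. The forecast of 2.02 Å for C2-C5 was 0.35 Å too short.

B: How do the two partial bonds compare?

A: C2-C5 at the transition state, 2.37 Å, is longer than C2-C3, 2.19 Å. The forecaster's guess that the forming bond would be the longer of the two did not hold.

B: Lengths are one gauge. What do the bond orders say, and how are they defined?

A: A word on terms: by bond order is meant the Wiberg bond order in the IAO basis, by charge the IAO charge, at B3LYP-D3(BJ)/def2-SVP. The migrating carbon is tied by C2-C3 with a bond order of 0.44 at the transition state and C2-C5 with a bond order of 0.30. Measured as progress, C2-C3 has covered 43% of the way to its product bond order, while C2-C5 has covered 70% of the way to its product bond order.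

B: And the two bonds of the chain that only change their order?

A: The calculation finds C5-C6 with a bond order of 1.17 and C3-C6 with a bond order of 1.64.

B: Does the path show any pause between these changes?

A: Along the path the bonds change in one stage.

B: Does the methyl carbon carry charge as it crosses?

A: The reactant has a charge of -0.40 e on C2 at the reactant end of the path, and the saddle point has a charge of -0.50 e on C2 at the transition state. For the carbon it leaves, there is a charge of 0.11 e on C5 at the reactant end of the path and then a charge of 0.14 e on C5 at the transition state.

B: Where on the path does all this place the saddle point?

A: Averaged, the two forming and breaking bonds have made 56% of their change in bond order on average. As to position, the blind forecast that the transition state would be central holds: this is a central transition state.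

B: Now the energies. By what convention?

A: For what comes next, unless something else is named, an energy here is an electronic energy at ωB97M-V/def2-TZVP on geometries from B3LYP-D3(BJ)/def2-SVP in the gas phase, and a barrier is counted from the minimum at the reactant end of the path. The two ends of the path are separated by a -15.7 kcal/mol reaction energy in electronic energy between the minima at the two ends of the path at ωB97M-V/def2-TZVP//B3LYP-D3(BJ)/def2-SVP in the gas phase.

B: How high is the climb, and do the functionals differ on it?

A: On the optimisation level itself there is a 67.2 kcal/mol barrier in electronic energy above the minimum at the reactant end of the path at B3LYP-D3(BJ)/def2-SVP in the gas phase. A second functional gives a 75.4 kcal/mol barrier in electronic energy above the minimum at the reactant end of the path at M06-2X/def2-TZVP//B3LYP-D3(BJ)/def2-SVP in the gas phase. The reference value is a 75.8 kcal/mol barrier in electronic energy above the minimum at the reactant end of the path at ωB97M-V/def2-TZVP//B3LYP-D3(BJ)/def2-SVP in the gas phase.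

B: And the verdict on the height?

A: Against that number, the blind forecast of 57.0 kcal/mol for the barrier in electronic energy above the minimum at the reactant end of the path at ωB97M-V/def2-TZVP//B3LYP-D3(BJ)/def2-SVP in the gas phase was 18.8 kcal/mol too low.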